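What did the forecaster have in front of it, and what was withheld? It had the two drawn molecules, the bonds that change, the level and the medium; it had no energy, no length and no bond order from the calculation. The reaction is `C/[CH:6]=[CH:2]/[CH:8]=[CH2:5].C=CC(=O)[CH:7]=[CH2:4]>>C=CC(=O)[C@H:7]1[C@@H:6](C)[CH:2]=[CH:8][CH2:5][CH2:4]1`. For the names, partner A is `[CH2:5]=[CH:8]/[CH:2]=[CH:6]/C`, which bears C2, C5, C6 and C8, and partner B is `C=CC(=O)[CH:7]=[CH2:4]`, which bears C4 and C7. Read from the drawing alone, C5-C4 forms and C6-C7 forms, so a cyclohexene ring closes. C6 carries the methyl group, C5 is an unsubstituted methylene end, C7 is bonded to the carbonyl carbon, and C4 is the other methylene end. At the transition state the reacting atoms form a ring of six atoms, in the endo shape and with the ketone's carbonyl group s-cis to the reacting C7-C4 double bond.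

From these structures the forecaster reasoned that the methyl group would push electron density toward C5, the remote end of the diene. It reasoned that the carbonyl group would pull density away from C4. These two atoms should therefore come closest at the transition state, and their bond was expected to be the more advanced one. The forecaster thought that C6-C7 would trail, since it joins the two substituted carbons, which it judged less inclined to bond. For the barrier the forecaster argued that the methyl group would bring the frontier levels of the two molecules closer together. It thought that the second vinyl group on the ketone would dilute the effect of the carbonyl group. As both forming bonds were expected to be still long, the forecaster concluded that the transition state would be central.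

What has to be known before anything else? Whether the stationary point is a saddle point at all. The optimised structure shows a single imaginary frequency of 440i cm-1. What moves in that mode? Here of the stretching of the two forming bonds in the imaginary mode, C5-C4 makes up 89%.

How long is the bond between the two methylene ends? The saddle point has C5-C4 measuring 2.02 Å at the transition state. The forecast of 2.05 Å for C5-C4 is 0.03 Å longer than the calculated value and counts as a hit. And the bond between the substituted carbons? The same geometry has C6-C7 measuring 2.66 Å. On this second distance, the forecast of 2.55 Å for C6-C7 is 0.11 Å shorter than the calculated value and counts as a hit.

A length alone does not tell how far a bond has come, and a scale is needed for that. In what follows the charges are IAO charges and the bond orders are of Wiberg's kind, in the IAO basis, at B3LYP-D3(BJ)/def2-SVP. On that scale C5-C4 stands at 48% of its change in bond order at the transition state, and C6-C7 stands at 19% of its change in bond order. What of the two as a pair? In the calculation the two forming bonds have made 34% of their change in bond order on average. Now the place of the saddle point along the path: the blind forecast that the transition state would be central does not hold: this is an early transition state.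

Does charge pass between the two molecules on the way? The analysis finds that partner A has given up 0.16 e of charge at the transition state. Which pair of frontier orbitals lies closer? As computed, the gap from the HOMO of partner B to the LUMO of partner A at B3LYP-D3(BJ)/def2-SVP, 6.2 eV, is larger than the gap from the HOMO of partner A to the LUMO of partner B at B3LYP-D3(BJ)/def2-SVP, 3.9 eV.

Only the energies remain, and they need a convention before they can be read. Throughout, barriers are counted from the separated molecules; unless something else is named they are given in enthalpy, in the gas phase, at ωB97M-V/def2-TZVP//B3LYP-D3(BJ)/def2-SVP. What does it cost to bend each molecule into its shape at the saddle point, and what comes back from their contact? At the level of the geometry, the 17.1 kcal/mol of electronic energy to distort partner A, the 10.4 kcal/mol of electronic energy to distort partner B and the electronic interaction energy of -20.5 kcal/mol between them add up to the barrier of 7.0 kcal/mol in electronic energy above the separated molecules at B3LYP-D3(BJ)/def2-SVP in the gas phase. Where does the reaction end in energy? The product side gives a reaction energy in enthalpy between the separate, relaxed molecules of the two sides at ωB97M-V/def2-TZVP//B3LYP-D3(BJ)/def2-SVP in the gas phase that comes to -40.7 kcal/mol. How high, finally, is the climb in the terms in which it was asked? The answer of the calculation is a barrier in enthalpy above the separated molecules at ωB97M-V/def2-TZVP//B3LYP-D3(BJ)/def2-SVP in the gas phase that comes to 15.2 kcal/mol. The blind forecast of 16.5 kcal/mol for the barrier in enthalpy above the separated molecules at ωB97M-V/def2-TZVP//B3LYP-D3(BJ)/def2-SVP in the gas phase lies 1.3 kcal/mol over the calculated value and counts as a hit.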